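Let me set the step down as drawn: `COC(=O)[c:10]1[n:3][cH:8][cH:4][n:7][n:6]1.CS[CH:2]=[CH2:9]>>COC(=O)[C@:10]12[N:3]=[CH:8][C@H:4]([N:7]=[N:6]1)[C@H:2](SC)[CH2:9]2`.

Two bonds have to be made, C10-C9 and C4-C2, and the drawing breaks none. C10 carries the ester group, and C4 stands across from it in the six-membered azine ring. C2 carries the methylthio group, and C9 is the methylene end of the alkene. C9-C2 drops to a single bond. N6-N7 rises to a double bond, and so does N3-C8. C10-N6, C10-N3, N7-C4 and C8-C4 each drop to a single bond. C10 and C4 end up as bridgeheads, joined through N3 and C8, through N6 and N7, and through C9 and C2.

As drawn, from left to right, this step is a Diels-Alder reaction of an azine with an alkene.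

I fix the structures now. The saddle point and the minima on both sides are optimised at B3LYP-D3(BJ)/def2-SVP, and every other level is a single point on those structures. How high is the barrier on them? What does each of the other levels give for it? And what becomes of the reaction energy?

Unless something else is named, an energy here is an electronic energy at B3LYP-D3(BJ)/def2-SVP in the gas phase, and a barrier is counted from the separated molecules.

I begin with the optimised structures themselves, where the calculation puts the step at a barrier of 14.1 kcal/mol at B3LYP-D3(BJ)/def2-SVP in the gas phase, in electronic energy, above the separated molecules. I go through the other two levels one at a time. The first single point gives a barrier of 24.7 kcal/mol at B3LYP/6-31G(d)//B3LYP-D3(BJ)/def2-SVP in the gas phase, in electronic energy, above the separated molecules. The second comes out with a barrier of 18.6 kcal/mol at B3LYP-D3(BJ)/def2-TZVP//B3LYP-D3(BJ)/def2-SVP in the gas phase, in electronic energy, above the separated molecules.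

Now the reaction energies. The product `COC(=O)[C@]12C[C@@H](SC)[C@H](C=N1)N=N2` stands at a reaction energy of -15.6 kcal/mol at B3LYP-D3(BJ)/def2-SVP in the gas phase, in electronic energy, between the separate, relaxed molecules of the two sides. I take the same two single points in the same order. The first assigns the step a reaction energy of -6.8 kcal/mol at B3LYP/6-31G(d)//B3LYP-D3(BJ)/def2-SVP in the gas phase, in electronic energy, between the separate, relaxed molecules of the two sides. The second assigns it a reaction energy of -10.0 kcal/mol at B3LYP-D3(BJ)/def2-TZVP//B3LYP-D3(BJ)/def2-SVP in the gas phase, in electronic energy, between the separate, relaxed molecules of the two sides.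

I return to the barrier and set each single point against the level of the geometry. I take the first one. Going from B3LYP-D3(BJ)/def2-SVP to B3LYP/6-31G(d)//B3LYP-D3(BJ)/def2-SVP, in electronic energy in the gas phase, raises the barrier, counted from the separated molecules, by 10.6 kcal/mol. I commit to the same count for the second one. Going from B3LYP-D3(BJ)/def2-SVP to B3LYP-D3(BJ)/def2-TZVP//B3LYP-D3(BJ)/def2-SVP, in electronic energy in the gas phase, raises the barrier, counted from the separated molecules, by 4.5 kcal/mol. Outside that comparison, for steps of this kind the more reliable ωB97M-V/def2-TZVP puts the reaction energy about 10 kcal/mol lower than B3LYP-D3(BJ)/def2-TZVP does, which would make it about -20 kcal/mol for this step. ωB97M-V/def2-TZVP also gives this step a barrier of 18.6 kcal/mol, though there it is not clearly the better level.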